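Could you walk me through what happens, bond by bond, in `C/[N:1]=[CH:4]/C[O:8][C:2]#N>>C[N:1]([C:2]#N)[C@H:4]1C[O:8]1`?

Gladly, and we begin with the groups on the reacting atoms as drawn. N1 carries a methyl group and a double bond to C4. C4 carries one hydrogen and a methylene group, and that methylene is joined to O8. O8 is bonded to C2, the carbon of the cyano group. The two structures fix what must change: N1-C2 forms, C4-O8 forms and O8-C2 breaks, while C4-N1 drops to a single bond. The cyano group thus passes from O8 to N1, and C4, O8 and the methylene carbon close a three-membered ring. At the transition state N1, C2, O8 and C4 form a ring of four atoms.

Here is what one would expect from these structures alone. The forecaster reasoned that N1 would attack C2 with its lone pair. It thought that the oxygen and the nitrile nitrogen on C2 would make that carbon the electrophile. O8-C2 should then weaken and break once N1-C2 was partly made. The freed O8 should then swing onto C4 and close the three-membered ring as the last event. The forecaster expected one transition state reached only after N1 had come close to C2, and it judged that saddle to be late. It expected two stages along the path, with addition of N1 to C2 and then fragmentation with ring closure. The forecaster judged that charge separation and the building of the three-membered ring would both add to the barrier.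

Now let us walk the path. Barriers are counted from the minimum at the reactant end of the path; unless something else is named they are given in electronic energy, in the gas phase, at B3LYP-D3(BJ)/def2-SVP. The bond orders are of Wiberg's kind, in the IAO basis.

Take N1 and C2: at 25% of the stretch of the path in which the bonds change the electronic energy at B3LYP-D3(BJ)/def2-SVP in the gas phase is 22.8 kcal/mol above the minimum at the reactant end of the path, with N1-C2 at 1.63 Å (bond order 0.60), C4-O8 at 2.31 Å (0.04), O8-C2 at 1.42 Å (0.89).

In what sequence do the bonds change? The blind forecast that O8-C2 would change before C4-O8 along the path holds: along the path O8-C2 changes before C4-O8. Along the path N1-C2 changes before C4-O8. Bond by bond, N1-C2 is half changed at 25% of the stretch of the path in which the bonds change, O8-C2 is half changed at 39% of that stretch and C4-O8 is half changed at 79% of that stretch. The blind forecast that the path would run in two stages does not hold: along the path the bonds change in one stage.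

Where does the transition state lie? The transition state lies at 70% of the stretch of the path in which the bonds change. The blind forecast that the transition state would be late holds: the three forming and breaking bonds have made 67% of their change in bond order at the transition state, on average: by that measure (under 40% early, over 60% late) it is late; where it lies on the way, in per cent of the stretch, is another measure.

The climb to that saddle comes out as a barrier in electronic energy above the minimum at the reactant end of the path at ωB97M-V/def2-TZVP//B3LYP-D3(BJ)/def2-SVP in the gas phase that comes to 53.3 kcal/mol. The path itself carries a barrier in electronic energy above the minimum at the reactant end of the path at B3LYP-D3(BJ)/def2-SVP in the gas phase that comes to 51.0 kcal/mol. The blind forecast of 32.0 kcal/mol for the barrier in electronic energy above the minimum at the reactant end of the path at B3LYP-D3(BJ)/def2-SVP in the gas phase lies 19.0 kcal/mol under the calculated value.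

Now watch C4 and O8: at 99% of the stretch of the path in which the bonds change the electronic energy at B3LYP-D3(BJ)/def2-SVP in the gas phase is 23.4 kcal/mol above the minimum at the reactant end of the path, with N1-C2 at 1.34 Å (bond order 1.15), C4-O8 at 1.64 Å (0.81), O8-C2 at 2.52 Å (0.02).

At 99% of that stretch the path is not yet at its end: the energy there lies 19.3 kcal/mol above the minimum at the product end of the path. The calculation gives a reaction energy in electronic energy between the minima at the two ends of the path at B3LYP-D3(BJ)/def2-SVP in the gas phase that comes to 4.1 kcal/mol.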